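Student: When nitrous oxide adds to this alkene, which end of the dipole bonds to which carbon, and how high is the barrier each way?

Tutor: Start with what the drawings tell you. The dipole is `[N-:7]=[N+:6]=[O:9]`, a chain of three atoms with the terminal nitrogen N7 at one end, the central nitrogen N6 in the middle and the oxygen O9 at the other end. The alkene is `COC(OC)/[CH:5]=[CH:8]/C`. Its double bond joins C5 and C8. C5 bears the dimethyl acetal group and C8 bears a methyl group, and each of the two carbons keeps one hydrogen.

Both ends of the dipole must find a carbon, and there are two ways to pair them. Path 2 is `[N-:7]=[N+:6]=[O:9].COC(OC)/[CH:5]=[CH:8]/C>>COC(OC)[C@@H:5]1[O:9][N:6]=[N:7][C@H:8]1C`. Here O9-C5 forms and N7-C8 forms, which puts the acetal group beside oxygen in the product `COC(OC)[C@@H]1ON=N[C@H]1C`. Path 1 is `[N-:7]=[N+:6]=[O:9].COC(OC)/[CH:5]=[CH:8]/C>>COC(OC)[C@@H:5]1[N:7]=[N:6][O:9][C@H:8]1C`. Here O9-C8 forms and N7-C5 forms, which puts the acetal group beside nitrogen in the product `COC(OC)[C@@H:5]1[N:7]=[N:6][O:9][C@H:8]1C`. Each product is a ring of five atoms: C5, C8, O9, N6 and N7. On either path C5-C8 drops to a single bond and O9-N6 drops to a single bond.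

Now take the reasoning of a forecaster who saw the structures and no numbers. The forecaster reasoned that nitrous oxide would be the electron-poor partner. It reasoned that the empty orbital of the dipole would have its largest lobe on N7. N7 should therefore bond to the alkene carbon with the largest coefficient in the filled orbital. The methyl group on C8 should push that density toward C5. The forecaster also took the acetal group to make C5 the carbon that an incoming nucleophilic atom would prefer, which is probably mistaken, as that group's inductive pull should steer a nucleophile to C8. The forecaster judged that path 2 would be a mismatch of orbital size and charge sense. The forecaster expected that path 1 would have the lower barrier. It reasoned that the alkene would be only weakly polarized, and that this would limit the gap between the paths.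

Here the level is ωB97M-V/def2-TZVP//B3LYP-D3(BJ)/def2-SVP in the gas phase, energies are told in electronic energy and a barrier is measured from the separated molecules, save where something else is named. On the two barriers themselves, the blind forecast that path 1 would have the lower barrier holds: the barrier in electronic energy above the separated molecules at ωB97M-V/def2-TZVP//B3LYP-D3(BJ)/def2-SVP in the gas phase on path 1, 27.3 kcal/mol, is lower than that on path 2, 28.4 kcal/mol. The blind forecast of 1.5 kcal/mol for the gap by which path 1 would lie below the other, both barriers taken in electronic energy above the separated molecules at ωB97M-V/def2-TZVP//B3LYP-D3(BJ)/def2-SVP in the gas phase, came out 0.4 kcal/mol too large, which counts as a hit. Stated as a gap, the barrier in electronic energy above the separated molecules at ωB97M-V/def2-TZVP//B3LYP-D3(BJ)/def2-SVP in the gas phase of path 1 lies 1.1 kcal/mol below that of path 2. Path 1 is favoured over path 2, of the paths computed.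

How far has each path come at its saddle point? By bond order is meant the Wiberg bond order in the IAO basis, by charge the IAO charge, at B3LYP-D3(BJ)/def2-SVP. On both paths the reacting atoms form a ring of five atoms at the transition state. O9-C5 stands at 35% of its change in bond order at the transition state of path 2, and N7-C8 stands at 45% of its change in bond order. The transition state of path 2 is central. Turn now to the other pairing. O9-C8 stands at 35% of its change in bond order at the transition state of path 1, and N7-C5 stands at 44% of its change in bond order. The transition state of path 1 is early.

Next come the charges, beginning with the two ends of the dipole. The two paths are about the same in the charge on O9 and the charge on N7, all at the transition state. On the alkene carbons, the calculation has a charge of -0.09 e on C5 at the transition state of path 2 and a charge of -0.10 e on C8. The other pairing has a charge of -0.05 e on C8 at the transition state of path 1 and a charge of -0.15 e on C5.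

Now compare the two ring products. The reaction energy in electronic energy between the separate, relaxed molecules of the two sides at ωB97M-V/def2-TZVP//B3LYP-D3(BJ)/def2-SVP in the gas phase on path 2, -14.9 kcal/mol, and that on path 1, -14.4 kcal/mol, are about the same. Finally, from the method behind the optimised structures, the barrier in electronic energy above the separated molecules at B3LYP-D3(BJ)/def2-SVP in the gas phase on path 2, 23.1 kcal/mol, is higher than that on path 1, 22.0 kcal/mol.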